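`O=C(C(F)(F)F)[C@@H:9]1O[CH2:6][CH:5]=[CH:1]1`

Which groups sit on the atoms that react? C9 bears H9 and the trifluoroacetyl group, whose carbonyl carbon also holds a trifluoromethyl group. C9 is bonded to the ring oxygen and to C1. C6 is the other carbon on that oxygen. It is a methylene carbon with H6 and a second hydrogen, and its carbon neighbour is C5. C1 and C5 share the one carbon-carbon double bond of the ring. The drawn reactant is `O=C([C@H:9]1[CH:1]=[CH:5][CH2:6]O1)C(F)(F)F`, a ring of five members with one oxygen among them.

What has to change to reach `O=C([c:9]1[cH:1][cH:5][cH:6]o1)C(F)(F)F` and `[H][H]`? H9-C9 and C6-H6 break, and H9-H6 forms. C9-C1 and C5-C6 each rise to a double bond, and C1-C5 drops to a single bond.

The step drawn here, read from left to right, is a loss of dihydrogen from a five-membered ring (a 1,4-elimination across the ring).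

What would one expect from these structures alone? The forecaster pictured both hydrogens leaving through a single cyclic arrangement. It reasoned that the path should therefore run in one stage over one transition state.

And the barrier? The forecaster reasoned that two strong carbon-hydrogen bonds would have to give way before the new bond and the furan ring paid anything back. That should make the barrier intrinsically high. The forecaster expected the trifluoroacetyl group to weaken H9-C9 through conjugation with the carbonyl. It also expected the ketone to stabilise the furan by conjugation with the ring, and both effects should lower the barrier.

Which bond would move first? The forecaster thought H9-C9 would be the weaker and more polarised of the two bonds to carbon. It expected that bond to stretch before C6-H6, and it reasoned that H9-H6 would form only once both were stretched. H9-C9 should therefore change before H9-H6.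

Where would the transition state lie? The forecaster reasoned that the payback from the furan ring would come only after the hydrogens had left, and it concluded that the transition state should be central.

Now the path itself, from the reactant end. Barriers are counted from the minimum at the reactant end of the path; unless something else is named they are given in electronic energy, in the gas phase, at B3LYP-D3(BJ)/def2-SVP. The bond orders are of Wiberg's kind, in the IAO basis.

Where do the atoms stand on the way up? The things to look at are the distance between H9 and H6 and the bonds that tie these two hydrogens to C9 and C6. 28% into the stretch of the path in which the bonds change, the electronic energy at B3LYP-D3(BJ)/def2-SVP in the gas phase stands at 47.3 kcal/mol above the minimum at the reactant end of the path; H9-H6 is 1.23 Å long (bond order 0.24), H9-C9 is 1.41 Å long (0.59), C6-H6 is 1.36 Å long (0.65).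

Where does the saddle point come, and how high does it stand? The transition state comes at 37% of the stretch of the path in which the bonds change. The calculation finds a 50.4 kcal/mol barrier in electronic energy above the minimum at the reactant end of the path at B3LYP-D3(BJ)/def2-SVP in the gas phase there. Beside it stands a 54.0 kcal/mol barrier in electronic energy above the minimum at the reactant end of the path at ωB97M-V/def2-TZVP//B3LYP-D3(BJ)/def2-SVP in the gas phase. The blind forecast of 46.0 kcal/mol for the barrier in electronic energy above the minimum at the reactant end of the path at B3LYP-D3(BJ)/def2-SVP in the gas phase lies 4.4 kcal/mol under the calculated value.

How is the saddle point placed among the bond changes? As to its position, the blind forecast that the transition state would be central holds: judged by how far the bond changes have come, the transition state is central. H9-C9 and C6-H6 are about equally far along at the transition state.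

What does the molecule look like past the saddle point? The same three distances are the ones to read again, now with the two hydrogens on the far side of the barrier. 49% into the stretch of the path in which the bonds change, the electronic energy at B3LYP-D3(BJ)/def2-SVP in the gas phase stands at 47.3 kcal/mol above the minimum at the reactant end of the path; H9-H6 is 0.92 Å long (bond order 0.60), H9-C9 is 1.63 Å long (0.28), C6-H6 is 1.59 Å long (0.31). At 49% of that stretch the path is not yet at its end: the energy there lies 40.9 kcal/mol above the minimum at the product end of the path. The step has a reaction energy of 6.4 kcal/mol in electronic energy between the minima at the two ends of the path at B3LYP-D3(BJ)/def2-SVP in the gas phase.

Do the bonds change together or one after the other? H9-C9 is half changed at 37% of the stretch of the path in which the bonds change. C6-H6 is half changed at 39% of that stretch. H9-H6 is half changed at 43% of that stretch. On the sequence of the bonds, the blind forecast that H9-C9 would change before H9-H6 along the path has the numbers leaning in its favour: they put H9-C9 ahead, though not by enough on every measure for a firm call.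

How many stages does the path have? The forecast that the path would run in one stage holds: along the path the bonds change in one stage.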